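`O=C1CC[N+:1](=[CH2:4])[N-:5]1.CC(=O)O[CH:9]=[CH2:8]>>CC(=O)O[C@H:9]1[CH2:4][N:1]2CCC(=O)[N:5]2[CH2:8]1`

`O=C1CC[N+:1](=[CH2:4])[N-:5]1.C[CH:9]=[CH2:8]>>C[C@@H:9]1[CH2:4][N:1]2CCC(=O)[N:5]2[CH2:8]1`

Each of the two reactions drawn here, read from left to right, is a 1,3-dipolar cycloaddition of an azomethine imine to an alkene.

The single change between the two structures is the group on C9 of the alkene: an acetoxy group, bound through its ester oxygen, in the acetoxy member, and a methyl group in the methyl member. C9 is itself a reacting atom: the varied group stands directly on an atom that takes up a new bond. The other alkene carbon, C8, is a terminal methylene in both members. The dipole is common to both reactions. Its five-membered ring holds a carbonyl carbon, two methylene carbons and two adjacent nitrogen atoms. Outside that ring, a methylene carbon, C4, is double-bonded to N1, which carries the formal positive charge; N5, bonded to the carbonyl carbon, carries the formal negative charge. In both members two bonds form, C4-C9 and N5-C8. As drawn, none breaks: C4-N1 drops to a single bond, and C9-C8 drops to a single bond. Each product is a neutral bicycle of two five-membered rings that share the two nitrogen atoms. The new ring runs through C9, C4, N1, N5 and C8, and the carbonyl group stays in the original ring. In each product C9 still bears the varied group.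

The kind of energy and the medium stay the same throughout: electronic energy, in the gas phase; one set of geometries, from B3LYP-D3(BJ)/def2-SVP, serves both levels; a barrier means, for both members, the height above the separated molecules; a gap is called only where it is larger than 1.0 kcal/mol. The members are compared by their endo transition states, and the exo ones are left out. At B3LYP-D3(BJ)/def2-SVP the calculation gives 5.7 kcal/mol for the acetoxy member and 7.9 kcal/mol for the methyl member, a gap of 2.2 kcal/mol with the acetoxy member as the lower. The barriers at B3LYP-D3(BJ)/def2-TZVP are 10.6 kcal/mol for the acetoxy member and 12.2 kcal/mol for the methyl member; between the two lies a gap of 1.6 kcal/mol, the acetoxy member being the lower. Set against B3LYP-D3(BJ)/def2-SVP, B3LYP-D3(BJ)/def2-TZVP moves the acetoxy member's barrier by +4.9 kcal/mol and the methyl member's by +4.3 kcal/mol; with its sign, as the methyl member's barrier less the acetoxy member's, the gap reads +2.2 kcal/mol and then +1.6 kcal/mol: a move of 0.6 kcal/mol. For the 105 pairs counted in this class, which 134 reactions make up, barriers move by 4.7 kcal/mol in the median, gaps by 0.4 kcal/mol, each taken without its sign; in eight of ten pairs the gap moves by 0.8 kcal/mol at most; the order that is called at B3LYP-D3(BJ)/def2-SVP, in 79 pairs, stands at B3LYP-D3(BJ)/def2-TZVP in 71, is turned round in 1 and is too close to call in 7; this pair is one of those counted. If a further pair of this class is in question, carry the gap over from B3LYP-D3(BJ)/def2-SVP to B3LYP-D3(BJ)/def2-TZVP unchanged and allow 0.8 kcal/mol, which covers eight cases of ten; against a gap's 0.4 kcal/mol, a barrier's own median move is 4.7 kcal/mol: twice as much or more; these numbers are on the change of level alone, not on how true either level is. This pair's own move of the gap, 0.6 kcal/mol, lies within the 0.8 kcal/mol that covers eight cases of ten; and the order stands: the lower barrier is the acetoxy member's at B3LYP-D3(BJ)/def2-SVP and at B3LYP-D3(BJ)/def2-TZVP.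

How often such an estimate holds was counted on some computed cases of the class; for further cases it may hold less often.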